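The first thought on seeing the structures goes to the five-membered ring of the substrate and to the water: `C(c1no[c:8]([nH:3]1)=[O:5])(=O)Nc1cc(c(c(Cl)c1)Oc1n[nH]c(c([C@@H](C)O)c1)=O)Cl.[OH2:6]>>n1o[c:8]([n:3]c1C(Nc1cc(c(Oc2cc(c([nH]n2)=O)[C@H](O)C)c(c1)Cl)Cl)=O)[OH:5].[OH2:6]`. As drawn, the step is a proton shift from a nitrogen to the oxygen of the carbonyl group beside it, with water carrying the proton. In the reactant, C8 is bonded to N3, to the carbonyl oxygen O5 and to the ring oxygen, and N3 bears H3. In the product, O5 bears the former H6 and the water holds the former H3 on O6. The side-chain alcohol, the dichlorophenyl ether and the second ring are drawn alike on both sides.

The forecaster had the structures, the bonds that change, the method and the questions, but no number. The forecaster pictured a cyclic relay. N3 would give H3 to O6 while the same water would pass H6 to O5. Both protons would move in a single concerted event. The forecaster reasoned that the ring N3-H3 unit was unusually acidic. It reasoned that the neighbouring carbamate-like carbonyl and the imine-type carbon bearing an electron-poor amide were the cause, so giving up H3 should be comparatively easy. O5 should be a weak base, since the ring oxygen and the electron-poor ring should both pull density away from it. The hydroxy form should lose the stabilisation of the carbonyl group, so the step should be clearly uphill. Such a step should have a late, product-like transition state. The water relay should ease a direct four-centre shift, but in the gas phase nothing should stabilise the charge separation that develops. The forecaster compared the step with amide and lactam relays. The forecaster reasoned that the acidic ring proton would lower the barrier, while the weak basicity of O5 and the uphill balance should raise it. At the saddle point both protons should be roughly shared. N3-H3 should be well stretched. O5-H6 should be fairly short, since oxygen-hydrogen distances at shared positions should be shorter and the late character should favour its formation.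

OrbMol v2 (a neural network potential) provided both geometries and energies. The potential was built to copy ωB97M-V/def2-TZVPD. A small network taught on like steps at the potential's target DFT level corrected the electronic energies. Gas-phase electronic energy is meant, counted from the complex of both partners. The calculation gives the step a 6.8 kcal/mol reaction energy, between the minima at either end, the products lying together as one complex. The saddle point carries an 18.4 kcal/mol barrier. The blind forecast of 21.0 kcal/mol for the barrier lies 2.6 kcal/mol over the calculated value. One arrangement and conformer of the partners was followed, and a lower one is not ruled out.

Next comes the geometry of the saddle point. Wiberg bond orders were taken from GFN2-xTB. The bond that breaks at the water oxygen has an H6-O6 distance of 0.97 Å at the start of the path and H6-O6 measuring 1.09 Å in the transition structure. The bond that forms at the same oxygen has H3-O6 of length 1.12 Å at the saddle and H3-O6 measuring 0.97 Å at the product end. For these two bonds to O6 the optimised structure shows an H6-O6 bond order of 0.61 in the transition structure and an H3-O6 bond order of 0.58. For the bonds to the ring nitrogen and the carbonyl oxygen it shows an N3-H3 bond order of 0.27 and an O5-H6 bond order of 0.23. The ring carbon C8 carries a C8-N3 bond order of 1.28 and a C8-O5 bond order of 1.44.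

The bond that breaks at the ring nitrogen has N3-H3 at 1.02 Å at the path's start and N3-H3 measuring 1.42 Å at the saddle. The guess of 1.32 Å for N3-H3 is 0.10 Å shorter than the calculated value. The bond that forms at the carbonyl oxygen has O5-H6 at 1.00 Å at the path's product end and O5-H6 measuring 1.41 Å at the saddle point. The forecast of 1.20 Å for O5-H6 is 0.21 Å shorter than the calculated value. By distance and bond order alike, both protons lie more on the water oxygen than the guess of roughly shared protons implied. Zero-point energy is not part of the electronic energies, while a hydrogen moves in this step.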